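`Fc1cccc([N:5]=[N+:1]=[N-:2])c1.C[Se][CH:6]=[CH2:7]`

What sits on the reacting atoms? N5, at one end of the azide, carries a phenyl ring with a fluorine meta to it, and N2, at the other end, bears no substituent. C6 carries the methylseleno group, and C7 is a bare methylene end. Drawn in full, the step is `Fc1cccc([N:5]=[N+:1]=[N-:2])c1.C[Se][CH:6]=[CH2:7]>>C[Se][C@@H:6]1[N:5](c2cccc(F)c2)[N:1]=[N:2][CH2:7]1`.

As drawn, from left to right, this step is a 1,3-dipolar cycloaddition of an azide to an alkene.

Two bonds form, N5-C6 and N2-C7, and the drawn product holds a ring of five atoms: N5, N1, N2, C7 and C6. N5-N1 drops to a single bond, and C6-C7 drops to a single bond.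

How high should the climb be? The forecaster reasoned that azide additions to modestly activated alkenes were sluggish. The forecaster argued that the seleno group was a weaker donor than an amino or alkoxy group, so that the frontier orbital gap would stay fairly wide. Some loss of conjugation between the aryl ring and the azide was expected at the transition state.

And how much energy should the step release? The forecaster reasoned that turning pi bonds into new sigma bonds would pay well. It thought that the product ring would keep a weak nitrogen-nitrogen double bond and give up the stabilisation of the aryl azide. The forecaster still expected a clearly favourable balance.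

What has to be fixed before any number can be quoted? Unless something else is named, an energy here is an electronic energy at ωB97M-V/def2-TZVP on geometries from B3LYP-D3(BJ)/def2-SVP in the gas phase and a barrier is counted from the separated molecules. The calculation gives a 19.7 kcal/mol barrier above the separated molecules, in electronic energy at ωB97M-V/def2-TZVP//B3LYP-D3(BJ)/def2-SVP in the gas phase. Concerning the climb, the blind forecast of 20.0 kcal/mol for the barrier in electronic energy above the separated molecules at ωB97M-V/def2-TZVP//B3LYP-D3(BJ)/def2-SVP in the gas phase was 0.3 kcal/mol too high, which counts as a hit.

Is that bare figure all there is to the barrier? It leaves out vibration. Zero-point energy is the energy that the vibrations of a molecule retain at absolute zero. With that term included, the saddle point stands at a 20.6 kcal/mol barrier above the separated molecules, in electronic energy with zero-point energy at ωB97M-V/def2-TZVP//B3LYP-D3(BJ)/def2-SVP in the gas phase. Enthalpy comes next, with a 20.2 kcal/mol barrier above the separated molecules, in enthalpy at ωB97M-V/def2-TZVP//B3LYP-D3(BJ)/def2-SVP in the gas phase. What does free energy say? The harmonic treatment yields a 32.6 kcal/mol barrier above the separated molecules, in free energy (harmonic, 1 atm) at ωB97M-V/def2-TZVP//B3LYP-D3(BJ)/def2-SVP in the gas phase. And the low modes? The Grimme treatment brings a 34.2 kcal/mol barrier above the separated molecules, in free energy (low modes after Grimme, 1 atm) at ωB97M-V/def2-TZVP//B3LYP-D3(BJ)/def2-SVP in the gas phase. One choice remains open, the standard state. Changing it gives a 30.7 kcal/mol barrier above the separated molecules, in free energy (harmonic, 1 M) at ωB97M-V/def2-TZVP//B3LYP-D3(BJ)/def2-SVP in the gas phase and, for the Grimme treatment, a 32.3 kcal/mol barrier above the separated molecules, in free energy (low modes after Grimme, 1 M) at ωB97M-V/def2-TZVP//B3LYP-D3(BJ)/def2-SVP in the gas phase.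

Where does the step lead? The path ends with a -26.6 kcal/mol reaction energy between the minima at the two ends of the path, in electronic energy at ωB97M-V/def2-TZVP//B3LYP-D3(BJ)/def2-SVP in the gas phase. The second figure is a -22.6 kcal/mol reaction energy between the minima at the two ends of the path, in electronic energy at B3LYP-D3(BJ)/def2-SVP in the gas phase. The third figure is a -31.9 kcal/mol reaction energy between the separate, relaxed molecules of the two sides, in electronic energy at ωB97M-V/def2-TZVP//B3LYP-D3(BJ)/def2-SVP in the gas phase. The blind forecast of -30.0 kcal/mol for the reaction energy in electronic energy between the separate, relaxed molecules of the two sides at ωB97M-V/def2-TZVP//B3LYP-D3(BJ)/def2-SVP in the gas phase was 1.9 kcal/mol too high, which counts as a hit.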